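On both sides of the step the six-membered oxygen ring keeps its methyl and hydroxyl groups and stays joined through a ring nitrogen to the second six-membered ring, the one with two nitrogens and a ring carbonyl. Here is the whole molecule: `[C@H]1(n2c[cH:3][c:1]([NH:6][C:5](=[O:4])[CH:2](C)C)nc2=O)CC[C@@H]([C@@H](C)O1)O`. No bond forms or breaks: this is a rotation around the bond from carbon to nitrogen of an N-aryl amide. The turning bond is C5-N6, which ties the carbonyl carbon C5 to N6, the nitrogen on ring carbon C1. The origin of both energies and geometries is OrbMol v2, a neural network potential. In the form it leaves C1 stands on the side of O4, and in the form it reaches H6 does. The group joined through C2-C5 turns as well.

The forecaster judged the starting form the comfortable one, with the ring lying in line with the amide, O4 in weak contact with the ring hydrogen on C3, and H6 pointing at the ring nitrogen next to C1. In the end form the forecaster saw the ring facing the branched isopropyl group, a clash that turning the hydrogen-free nitrogen side of the ring towards that group eased only in part. The contact at C3 was lost as well and the dipoles lined up less well, which placed the end clearly above the start. For the barrier the forecaster began from an ordinary secondary amide and came down from there, reasoning that the electron-poor ring already shared the nitrogen lone pair and weakened the amide link. At the saddle that lone pair, turned away from the carbonyl, could still feed the ring, and the branching at C2 strained the start a little and the saddle hardly at all. The same loss of conjugation was taken to stretch C5-N6 on the way to the saddle.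

The measure is gas-phase electronic energy, from the starting minimum, unless noted. The computation yields a barrier of 14.4 kcal/mol in electronic energy. The path began from a single initial conformer. Alongside it stands a free energy barrier of 13.7 kcal/mol at 298 K (low modes treated after Grimme). Counted from the start, the final form is 5.7 kcal/mol higher in electronic energy, and the free energy of the step at 298 K comes to 5.8 kcal/mol. The step also carries a return barrier of 8.7 kcal/mol in electronic energy. The potential aims to copy ωB97M-V with def2-TZVPD. Now the shape, read around the turning bond. At the transition state C5-N6 measures 1.45 Å; it is 1.38 Å in the form it leaves and 1.39 Å in the form it reaches. The dihedral angle O4-C5-N6-H6 moves from about 180° through 76° in the transition structure to about 10°. The torsion angle O4-C5-N6-C1 reads -71° in the transition state, against about 0° in the form it leaves and about 180° in the form it reaches. At the transition state both groups on N6 lean toward O4, one on each face of the carbonyl plane. The sum of the three bond angles at N6 reads about 350° at the saddle, against 360° in the form it leaves and 359° in the form it reaches. The departure from flat about N6-C1 reads about 20° at the transition state, against about 0° in the form it leaves and about 25° in the form it reaches. C5-O4 comes to 1.20 Å at the saddle point, against 1.21 Å in the form it leaves and 1.21 Å in the form it reaches. At the saddle point C5-C2 comes to 1.51 Å; it is 1.52 Å in the form it leaves and 1.52 Å in the form it reaches. Only one of the two ways over the top was calculated. Now the forecast can be set beside the result. The forecast of 15.0 kcal/mol for the barrier in electronic energy came out 0.6 kcal/mol too high. The forecast of 5.5 kcal/mol for the end minus the start in electronic energy turned out 0.2 kcal/mol too low. For the axis at the saddle point the guess, 1.45 Å, equals what was computed.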